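What is attached to each reacting atom in this step, and which bonds between those atoms change? Start from the drawing, with the groups on the labelled atoms in view: `CC(C)(C)/[N:2]=[C:3](\C)[O:1][C:4](C)=O>>CC(C)(C)[N:2]([C:4](C)=O)[C:3](C)=[O:1]`. The step drawn here, read from left to right, is a Mumm rearrangement.

On the left stands a single molecule, and its four labelled atoms form one chain: N2, C3, O1, C4, in that order. N2 carries a tert-butyl group, attached through that group's quaternary carbon, and has a double bond to C3. C3 carries a methyl group and has a single bond to O1. O1 has two single bonds, one to C3 and one to C4, and nothing else. C4 is the carbon of an acetyl group: it bears a methyl group and a doubly bonded oxygen that has no label. Neither side of the drawing contains a ring, and no atom carries a formal charge.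

The reactant is the only molecule in the step, so the acetyl group travels within it, from O1 to N2. Those two atoms are both bonded to C3, which places them one atom apart. N2-C4 forms and O1-C4 breaks. C3-O1 rises to a double bond, and C3-N2 drops to a single bond. The methyl group on C3, the tert-butyl group on N2, and the methyl group and oxygen on C4 all keep their places.

In the product, N2 bears three carbon substituents: the tert-butyl group and two acetyl groups, one built on C3, with O1 now its doubly bonded oxygen, and one built on C4.

Geometries from B3LYP-D3(BJ)/def2-SVP; on them electronic energies in the gas phase, barriers from the reactant at its lowest located minimum. At B3LYP/def2-SVP this step's barrier is 17.3 kcal/mol, at B3LYP-D3(BJ)/def2-SVP 16.0 kcal/mol: a move by -1.3 kcal/mol. Over 52 steps of the class, computed alike, that change has a median of -0.9 kcal/mol; its middle eight tenths run from -1.8 kcal/mol to +0.3 kcal/mol: this step lies inside that span. A next step of this class computed alike: its barrier at B3LYP/def2-SVP plus the class's median, give or take 1.2 kcal/mol, is what to expect at B3LYP-D3(BJ)/def2-SVP: it held in eight of ten or more of these steps. On this step itself 17.3 kcal/mol with the median added gives 16.4 kcal/mol, 0.4 kcal/mol from the 16.0 kcal/mol at B3LYP-D3(BJ)/def2-SVP: within that allowance; taken as it is, the barrier at B3LYP/def2-SVP misses that at B3LYP-D3(BJ)/def2-SVP by 1.3 kcal/mol; this step is one of the 52 steps counted.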